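`CCC(=O)[N-:3][N+:7](C)=[CH2:6].FC(F)(F)C[C:2]#[CH:1]`

Right, the bonds. Two have to be made: C6-C1 and N3-C2. Two others change as drawn. C6-N7 drops to a single bond. C1-C2 goes from triple on the left of the arrow to double on the right. I write the step out so that I can read it atom by atom: `CCC(=O)[N-:3][N+:7](C)=[CH2:6].FC(F)(F)C[C:2]#[CH:1]>>CCC(=O)[N:3]1[N:7](C)[CH2:6][CH:1]=[C:2]1CC(F)(F)F`. As drawn, from left to right, this step is a 1,3-dipolar cycloaddition of an azomethine imine to an alkyne.

I take the left partner now. N3 carries the negative formal charge and the propanoyl group. N7 carries the positive formal charge and a methyl group. C6 is a methylene end, joined to N7 by a double bond. So the chain N3, N7, C6 has two ends open to new bonds.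

Then the right partner, a terminal alkyne. C1 bears the hydrogen. C2 bears the methylene that leads on to the trifluoromethyl group. I pair the ends: C6 goes to C1, and N3 goes to C2. The product contains a five-membered ring. The nitrogen-nitrogen bond stays inside that ring, and the formal charges are gone.

That settles the structures. The path is what stays open, and I fix my terms for it now. Energies are given in electronic energy at B3LYP-D3(BJ)/def2-SVP in the gas phase and a barrier is counted from the complex of the two partners, unless something else is named. The bond orders are of Wiberg's kind, in the IAO basis.

I look at the gap between C6 and C1 and the gap between N3 and C2. 2% into the stretch of the path in which the bonds change, the electronic energy at B3LYP-D3(BJ)/def2-SVP in the gas phase stands at 7.5 kcal/mol above the complex of the two partners; C6-C1 is 2.70 Å long (bond order 0.06), N3-C2 is 2.69 Å long (0.05).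

How high is the barrier? The calculation gives a barrier of 12.7 kcal/mol above the complex of the two partners, in electronic energy at B3LYP-D3(BJ)/def2-SVP in the gas phase. Beside it stands a barrier of 15.2 kcal/mol above the complex of the two partners, in electronic energy at ωB97M-V/def2-TZVP//B3LYP-D3(BJ)/def2-SVP in the gas phase.

Where does the transition state lie? The transition state is reached at 34% of the stretch of the path in which the bonds change.

How much of the change in bond order is made there? The two forming bonds have made 26% of their change in bond order at the transition state, on average: by that measure (under 40% early, over 60% late) it is early; where it lies on the way, in per cent of the stretch, is another measure.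

Do C6-C1 and N3-C2 change together or one after the other? Along the path C6-C1 changes before N3-C2. I pin each bond to its place on the path. C6-C1 reaches half of its change at 43% of the stretch of the path in which the bonds change, and N3-C2 reaches half of its change at 63% of that stretch. The path runs in one stage.

I look again at C6-C1 and N3-C2. 76% into the stretch of the path in which the bonds change, the electronic energy at B3LYP-D3(BJ)/def2-SVP in the gas phase stands at 13.4 kcal/mol below the complex of the two partners; C6-C1 is 1.56 Å long (bond order 0.94), N3-C2 is 1.94 Å long (0.69). At 76% of that stretch the path is not yet at its end: the energy there lies 40.1 kcal/mol above the minimum at the product end of the path. The whole step has a reaction energy of -53.5 kcal/mol between the minima at the two ends of the path, in electronic energy at B3LYP-D3(BJ)/def2-SVP in the gas phase.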